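In `C[C:2](C)=[S+:3][O-:6].CN(C)C(=O)C[C:1]#[CH:7]>>CN(C)C(=O)C[C:1]1=[CH:7][O:6][S:3][C:2]1(C)C`, two bonds have to be made, C2-C1 and O6-C7, and no pair of bonded atoms is separated. As drawn, from left to right, this step is a 1,3-dipolar cycloaddition of a sulfine (a thiocarbonyl oxide) to an alkyne. The left-hand partner, `C[C:2](C)=[S+:3][O-:6]`, is the sulfine: C2 carries two methyl groups and a double bond to S3, and S3 carries O6, with a formal positive charge drawn on S3 and a formal negative charge on O6. The right-hand partner, `[CH:7]#[C:1]CC(=O)N(C)C`, is the alkyne: C7 is its terminal carbon and bears one hydrogen, while C1 bears a methylene group that links it to the carbonyl carbon of a dimethylamide group. The product, `CN(C)C(=O)C[C:1]1=[CH:7][O:6][S:3][C:2]1(C)C`, is one neutral molecule with a five-membered ring of C1, C7, O6, S3 and C2. In it, C2-S3 drops to a single bond, and C1-C7, a triple bond in the alkyne, is a double bond. The new bond C2-C1 joins the carbon bearing the two methyl groups to the carbon bearing the methylene group, and the new bond O6-C7 joins the oxygen to the carbon bearing the hydrogen. Neither S3 nor O6 carries a formal charge on the product side. By reaction energy is meant the difference between the separate, relaxed molecules of the two sides; all energies are electronic energies in the gas phase; both levels are run on one set of geometries, from B3LYP-D3(BJ)/def2-SVP. At B3LYP/def2-SVP this step's reaction energy is -50.1 kcal/mol; at B3LYP-D3(BJ)/def2-SVP it is -60.7 kcal/mol: the reaction energy shifts by -10.6 kcal/mol. Within the class, over 679 counted steps, the same change of level shifts the reaction energy by -8.7 kcal/mol in the median, by -10.6 kcal/mol to -6.5 kcal/mol in eight of ten; among those counted, this step lies at the lower end of that span. As to a further step of the class, the class's rule gives that step's reaction energy at B3LYP-D3(BJ)/def2-SVP as the one at B3LYP/def2-SVP less 8.7 kcal/mol, allowing 2.2 kcal/mol, that span's farthest reach from its median; that margin is on the change of level alone. Applied to this step, the rule turns -50.1 kcal/mol into -58.8 kcal/mol (less 8.7 kcal/mol); at B3LYP-D3(BJ)/def2-SVP the calculation gives -60.7 kcal/mol, a gap of 1.9 kcal/mol, inside the margin. A basis as small as def2-SVP describes oxidised sulfur poorly. This step's reaction energy is better taken from ωB97M-V/def2-TZVP, which on the same geometries gives -48.5 kcal/mol.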